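The alkene `CC(=O)N(C)[C:6](C)=[CH2:5]` carries on its internal carbon, C6, a methyl group and a nitrogen that bears a methyl and an acetyl group, while its other end, C5, is a bare methylene. Its partner `[N-:8]=[N+:1]=[O:4]` is a chain of three atoms, N8, N1 and O4, with formal charges on the two nitrogens. The step as drawn is `[N-:8]=[N+:1]=[O:4].CC(=O)N(C)[C:6](C)=[CH2:5]>>CC(=O)N(C)[C@@:6]1(C)[O:4][N:1]=[N:8][CH2:5]1`. The step drawn here, read from left to right, is a 1,3-dipolar cycloaddition of nitrous oxide to an alkene. Two bonds form, O4-C6 and N8-C5, and a five-membered ring closes. Of the drawn double bonds, C6-C5 drops to a single bond and O4-N1 drops to a single bond. In the ring, C6 keeps its methyl group and its nitrogen.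

From these structures the forecaster reasoned that nitrous oxide was a reluctant dipole. The nitrogen on C6 should donate into that carbon and should make the barrier lower than for a plain alkene. The forecaster thought that the inertness of the dipole would keep the barrier up, and that the lost conjugation of the alkene with the amide nitrogen would do the same. Two new sigma bonds should replace one carbon-carbon pi bond and one nitrogen-oxygen pi bond. The forecaster reasoned that the stable dipole would become a weak nitrogen-oxygen single bond in the ring. It expected a reaction that ran mildly downhill, and the substitution at C6 should shrink the gain further.

A number for the climb needs a convention. Here the level is ωB97M-V/def2-TZVP//B3LYP-D3(BJ)/def2-SVP in the gas phase, energies are told in electronic energy and a barrier is measured from the separated molecules, save where something else is named. The calculation finds a 30.0 kcal/mol barrier above the separated molecules, in electronic energy at ωB97M-V/def2-TZVP//B3LYP-D3(BJ)/def2-SVP in the gas phase. The blind forecast of 24.0 kcal/mol for the barrier in electronic energy above the separated molecules at ωB97M-V/def2-TZVP//B3LYP-D3(BJ)/def2-SVP in the gas phase came out 6.0 kcal/mol too low.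

The reactant end of the path offers a second starting point, the complex of the two partners. Seen from that minimum, the saddle point carries a 32.2 kcal/mol barrier above the complex of the two partners, in electronic energy at ωB97M-V/def2-TZVP//B3LYP-D3(BJ)/def2-SVP in the gas phase. The distance between these two zeros has a figure of its own. Counted from the complex of the two partners the barrier in electronic energy at B3LYP-D3(BJ)/def2-SVP in the gas phase is 3.3 kcal/mol higher than counted from the separated molecules. One caution: in a basis of this size each partner borrows the other's basis functions once the two are close, which lowers the complex and the transition state by a few kcal/mol against the separated molecules (basis-set superposition).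

Now the level of theory. Keeping the structures of the saddle point and of the minima on both sides as B3LYP-D3(BJ)/def2-SVP gave them, the barrier in electronic energy above the separated molecules in the gas phase is 23.9 kcal/mol at B3LYP-D3(BJ)/def2-SVP, 27.7 kcal/mol at B3LYP-D3(BJ)/def2-TZVP, 24.7 kcal/mol at PBE0-D3(BJ)/def2-SVP and 30.0 kcal/mol at ωB97M-V/def2-TZVP. Turning to the basis set, set against B3LYP-D3(BJ)/def2-SVP, B3LYP-D3(BJ)/def2-TZVP//B3LYP-D3(BJ)/def2-SVP raises the barrier, counted from the separated molecules, by 3.8 kcal/mol; both barriers are in electronic energy in the gas phase. Turning to the functional, set against B3LYP-D3(BJ)/def2-SVP, PBE0-D3(BJ)/def2-SVP//B3LYP-D3(BJ)/def2-SVP moves the barrier, counted from the separated molecules, by 0.8 kcal/mol: the two values count as about the same; both barriers are in electronic energy in the gas phase.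

The path ends with a reaction energy that comes to -9.1 kcal/mol between the minima at the two ends of the path, in electronic energy at ωB97M-V/def2-TZVP//B3LYP-D3(BJ)/def2-SVP in the gas phase. It also shows a reaction energy that comes to -2.3 kcal/mol between the minima at the two ends of the path, in electronic energy at B3LYP-D3(BJ)/def2-SVP in the gas phase. The two sides show a reaction energy that comes to -11.2 kcal/mol between the separate, relaxed molecules of the two sides, in electronic energy at ωB97M-V/def2-TZVP//B3LYP-D3(BJ)/def2-SVP in the gas phase. The blind forecast of -15.0 kcal/mol for the reaction energy in electronic energy between the separate, relaxed molecules of the two sides at ωB97M-V/def2-TZVP//B3LYP-D3(BJ)/def2-SVP in the gas phase came out 3.8 kcal/mol too low.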